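`C[S:8][O:4][C@H:2](c1cccnc1)[C:6]#[CH:5]`

Student: Which bonds change in this step, and how does the step stand in its class?

Tutor: Let us begin with the groups at the reacting atoms: a pyridine ring sits on C2 and a methyl group sits on S8, as the drawing has it: `C[S:8][O:4][C@H:2](c1cccnc1)[C:6]#[CH:5]>>C[S@:8]([CH:5]=[C:6]=[CH:2]c1cccnc1)=[O:4]`.

The step drawn here, read from left to right, is a [2,3]-sigmatropic rearrangement of a propargylic sulfenate to an allenyl sulfoxide.

On the left, C2 is a stereocentre that also bears one hydrogen, O4 and the alkyne carbon C6. The alkyne ends at C5, which carries one hydrogen. O4 is singly bonded to S8. On the right stands an allene running from C5 through C6 to C2, with S8 on C5 and one hydrogen beside the pyridine ring on C2. S8 is the stereocentre of this sulfoxide, bonded to O4 and C5. C5-S8 is the new bond on the product side, and C2-O4 breaks. C6-C2 rises to a double bond, and O4-S8 rises to a double bond. C5-C6 is drawn as a triple bond on the left and as a double bond on the right. At the transition state the reacting atoms form a ring of five atoms.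

The geometries come from B3LYP-D3(BJ)/def2-SVP and stay the same at both levels; each reaction energy is taken between the reactant and the product, each at its lowest located minimum; the comparison is of electronic energies in the gas phase.

For this step the calculation gives a reaction energy of 0.5 kcal/mol at B3LYP-D3(BJ)/def2-SVP and of -11.8 kcal/mol at B3LYP-D3(BJ)/def2-TZVP: a shift of -12.3 kcal/mol; so the reaction energy changes sign with the level.

Among the 89 steps counted for this class, the shift has its median at -11.8 kcal/mol; -12.8 kcal/mol to -11.3 kcal/mol holds eight of ten; this step is among those counted and lies inside that span.

For a further step in this class, take 11.8 kcal/mol off the value at B3LYP-D3(BJ)/def2-SVP, and the result estimates that step's reaction energy at B3LYP-D3(BJ)/def2-TZVP; 1.0 kcal/mol is the margin, as far as that span reaches from the median; the margin is on the shift between the two levels alone, not on how accurate either level is.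

Applied to this step, the rule turns 0.5 kcal/mol into -11.3 kcal/mol (less 11.8 kcal/mol); the calculation at B3LYP-D3(BJ)/def2-TZVP has -11.8 kcal/mol; the difference, 0.5 kcal/mol, is inside the margin.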